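At the reactant end of the path, before any bond has started to change, there are two separate molecules, and the reaction as drawn runs `[CH2:8]=[O+:3][O-:7].O=C1CC[CH:1]=[C:5]1Br>>O=C1CC[C@@H:1]2[O:7][O:3][CH2:8][C@:5]12Br`. The step drawn here, read from left to right, is a 1,3-dipolar cycloaddition of a carbonyl oxide to an alkene. The dipole is a chain of three atoms: the methylene carbon C8, the central oxygen O3 and the terminal oxygen O7. As drawn, C8 is doubly bonded to O3, O3 carries the formal positive charge, and O7 is singly bonded to O3 and carries the formal negative charge. C8 bears two hydrogens. The alkene is a five-membered ring ketone whose carbon-carbon double bond is C5-C1. C5 bears a bromine atom and is bonded directly to the carbonyl carbon of the ring. C1 bears one hydrogen and is bonded to a ring methylene group, and a second ring methylene group links that one to the carbonyl carbon. Two bonds form in this step. C8-C5 joins the methylene end of the dipole to the bromine-bearing carbon, and O7-C1 joins the terminal oxygen to the hydrogen-bearing carbon. C8-O3 drops to a single bond, and C5-C1 drops to a single bond. O3 and O7 stay bonded to each other, and the formal charges of the dipole are gone in the product `O=C1CC[C@@H:1]2[O:7][O:3][CH2:8][C@:5]12Br`. In that product the five atoms C8, O3, O7, C1 and C5 make a new five-membered ring, which holds the oxygen-oxygen link and shares C5 and C1 with the ring of the ketone. C5 then carries the bromine atom, the carbonyl carbon, C1 and C8, and C1 carries O7, C5, a ring methylene group and its hydrogen. The carbonyl group and both ring methylene groups are drawn alike on the two sides of the reaction. The product as drawn has a defined configuration at both C1 and C5. The transition state on this path is endo: the rest of the alkene's ring, the ring that holds C5 and C1, points to the side of the dipole's middle atom, O3. At B3LYP-D3(BJ)/def2-SVP in the gas phase: electronic energies, counted from the complex of the two partners; a bond's progress is the share made of its change in Wiberg bond order between the path's two ends. This step's barrier is 1.7 kcal/mol and its reaction energy -52.0 kcal/mol. The saddle point in numbers: C8-C5 2.50 Å (bond order 0.18) and O7-C1 2.24 Å (bond order 0.24). 19%: so far, on the mean, the two forming bonds have come at the saddle point; over 105 steps of the class, computed alike, the median is 21%, and the middle eight tenths run from 18% to 28%: this step lies at the lower edge of that span, within a point of its end. These steps split at their median reaction energy, -52.4 kcal/mol: the more downhill half has its saddle points at a median of 20%, the other half at 25%: in this class the bonds have come less far at the saddle points of the more downhill steps; this step is of the less downhill half. Beside two other classes computed alike, from the most downhill on, each with its median reaction energy and the median of how far the bonds have come at its saddle points: this step's own class, 105 steps: -52.4 kcal/mol, 21%; 221 steps of the kind a [3,3]-sigmatropic rearrangement of an allylic imidate to an amide (the Overman type): -20.4 kcal/mol, 44%; 70 steps of the kind a sulfoxide syn elimination: +1.4 kcal/mol, 50%. Eight of ten or more of the steps of this step's class keep within 7 points of its median; allow for as much on a next step of the class; less far the more downhill that next step is. At the more reliable ωB97M-V/def2-TZVP the median reaction energy for the sulfoxide syn elimination would be about +10 kcal/mol in place of +1.4 kcal/mol.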